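Begin with the dipole, `CC(C)(C)[N+:9](=[CH2:6])[O-:5]`. Its nitrogen, N9, carries a tert-butyl group and a formal positive charge. N9 is double-bonded to C6, a methylene end, and single-bonded to O5, which carries the formal negative charge. The atoms C6, N9 and O5 make a chain of three, with C6 and O5 at its ends.

The partner is `N#C/[CH:8]=[CH:3]\C#N`. Here C8 and C3 are joined by a double bond. Each of these two carbons carries one hydrogen and one cyano group, and the two cyano groups stand cis across the double bond as drawn.

Which bonds must change? The reaction as drawn is `CC(C)(C)[N+:9](=[CH2:6])[O-:5].N#C/[CH:8]=[CH:3]\C#N>>CC(C)(C)[N:9]1[CH2:6][C@H:8](C#N)[C@H:3](C#N)[O:5]1`. Two bonds form: C6-C8 and O5-C3. In the product N9, C6, C8, C3 and O5 make up a ring of five atoms. C8-C3 drops to a single bond. C6-N9 drops to a single bond as well. Each cyano group stays on its carbon, and the tert-butyl group stays on N9.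

Where do the two paths part? The bonds are the same on both, and so is the drawn product. The paths go by two names, exo and endo, and the reference group for these names is the cyano group. On each path the reacting atoms form a ring of five atoms at the transition state.

What should tell the two apart? The forecaster reasoned that the cyano groups alone would separate the two approaches only weakly. The forecaster thought that the tert-butyl group on N9 would tell them apart. On the endo path both cyano groups would be pressed toward that group, and the forecaster thought that this would carry a price. The exo path should meet no such contact. The forecaster expected that the exo path would have the lower barrier.

Unless the sentence names something else, read every energy as electronic energy at ωB97M-V/def2-TZVP on geometries from B3LYP-D3(BJ)/def2-SVP in the gas phase and every barrier as measured from the separated molecules. For the two saddle points, the blind forecast that the exo path would have the lower barrier does not hold: the barrier in electronic energy above the separated molecules at ωB97M-V/def2-TZVP//B3LYP-D3(BJ)/def2-SVP in the gas phase on the exo path, 6.7 kcal/mol, and that on the endo path, 5.8 kcal/mol, are about the same. The barrier in electronic energy above the separated molecules at ωB97M-V/def2-TZVP//B3LYP-D3(BJ)/def2-SVP in the gas phase of the endo path and that of the exo path lie 0.9 kcal/mol apart, which counts as about the same. The endo path and the exo path lie too close to name a winner.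

Next comes the place of the transition state on each path. The bond orders are of Wiberg's kind, in the IAO basis and the charges are IAO charges, at B3LYP-D3(BJ)/def2-SVP. The transition state is central in both paths.

What of the two new bonds, C6-C8 and O5-C3, and of the charges on their four atoms? The two paths are about the same in the share of its change in bond order that C6-C8 has made, the share of its change in bond order that O5-C3 has made, the charge on C6, the charge on O5, the charge on C8 and the charge on C3, all at the transition state.

Both paths end at `CC(C)(C)[N:9]1[CH2:6][C@H:8](C#N)[C@H:3](C#N)[O:5]1`, with the tert-butyl group on the ring nitrogen N9 and the two cyano groups on C8 and C3. The reaction energy in electronic energy between the separate, relaxed molecules of the two sides at ωB97M-V/def2-TZVP//B3LYP-D3(BJ)/def2-SVP in the gas phase on the exo path, -30.8 kcal/mol, and that on the endo path, -30.8 kcal/mol, are about the same.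

One more comparison of the two saddle points remains. The barrier in electronic energy above the separated molecules at B3LYP-D3(BJ)/def2-SVP in the gas phase on the exo path, 2.9 kcal/mol, is higher than that on the endo path, 0.6 kcal/mol.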